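`C1CC([CH2:1][N+:3]#[C-:9])C1`

A four-membered carbon ring carries a methylene group, C1, and that methylene carbon is the atom that changes its partner, with a ring carbon and two hydrogens as its remaining neighbours: `C1CC([CH2:1][N+:3]#[C-:9])C1>>C1CC([CH2:1][C:9]#[N:3])C1`. The step drawn here, read from left to right, is a rearrangement of an isocyanide to a nitrile.

The starting molecule, `C1CC([CH2:1][N+:3]#[C-:9])C1`, is cyclobutylmethyl isocyanide: C1 is bonded to N3, N3 bears a formal positive charge and a triple bond to C9, and C9 bears a formal negative charge and is bonded to nothing else. The product, `C1CC([CH2:1][C:9]#[N:3])C1`, is cyclobutylacetonitrile and has no formal charges: C9 is bonded to C1 and triple-bonded to N3, and N3 is the end of the chain. C1-C9 forms as the new bond. C1-N3 breaks.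

One set of geometries, optimised at B3LYP-D3(BJ)/def2-SVP, serves both levels; a reaction energy is the difference between the reactant and the product, each at its lowest located minimum; electronic energies in the gas phase are used throughout. The reaction energy of this step is -19.9 kcal/mol at B3LYP-D3(BJ)/def2-SVP, -20.5 kcal/mol at ωB97M-V/def2-TZVP, a shift of -0.6 kcal/mol. Within the class, over 192 counted steps, shifts run from -0.6 kcal/mol to -0.3 kcal/mol in eight cases of ten, with a median of -0.5 kcal/mol; among those counted, this step lies at the lower end of that span. For a further step of this class, its reaction energy at B3LYP-D3(BJ)/def2-SVP less 0.5 kcal/mol stands for the one at ωB97M-V/def2-TZVP, with a margin of 0.2 kcal/mol, that span's farthest reach from its median; it is the shift's spread that the margin measures: how near either level comes to the true value is another matter. For this step the rule yields -19.9 kcal/mol less 0.5 kcal/mol, that is -20.4 kcal/mol, where ωB97M-V/def2-TZVP gives -20.5 kcal/mol; 0.1 kcal/mol apart, inside the margin.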